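The forecaster saw the drawn structures and the bonds that change, and it saw no number from the calculation. The step on the page is `CC(=O)[N-:3]/[N+:2](C)=[N:1]/C(F)(F)F.C[C:5]#[CH:6]>>CC(=O)[N:3]1[N:2](C)[N:1](C(F)(F)F)[CH:6]=[C:5]1C`. The step drawn here, read from left to right, is a 1,3-dipolar cycloaddition of an azimine to an alkyne. Partner A is `CC(=O)[N-:3]/[N+:2](C)=[N:1]/C(F)(F)F`, which bears N1, N2 and N3, and partner B is `[CH:6]#[C:5]C`, which bears C5 and C6.

Start with what the drawing gives a synthetic chemist. N1 carries the trifluoromethyl group, N2 a methyl group and N3 the acetyl group. On the alkyne, C5 carries the methyl group and C6 a hydrogen. The new bonds N1-C6 and N3-C5 close a five-membered ring made of N1, N2, N3, C5 and C6. C6-C5 is drawn triple in the alkyne and double in the product, and N1-N2 is drawn double in the azimine and single in the product.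

The forecaster reasoned that the trifluoromethyl group would pull electron density away from N1 and make that end the electrophilic one. It expected the acetyl group to spread the negative charge of N3 into the carbonyl and leave N3 a weaker nucleophile. The forecaster thought that the open terminal carbon C6 would hold the larger coefficient of the occupied alkyne orbital. C5 should be harder to reach behind its methyl group. From that pairing one would expect a tight N1-C6 contact at the saddle point and a stretched N3-C5 contact. The forecaster judged that the acyl stabilization of the dipole and the lower reactivity of an alkyne would raise the barrier, and that the polarization between the reacting ends would help. It concluded that the saddle point would be central, with the forming bonds still beyond their final lengths and the alkyne only partly bent.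

Now the calculation. How long are the two new bonds at the saddle point? The optimised structure has an N1-C6 distance of 2.12 Å at the transition state; the forecast of 2.15 Å for N1-C6 was 0.03 Å too long, which counts as a hit. Its other new bond shows an N3-C5 distance of 2.24 Å; the forecast of 2.40 Å for N3-C5 was 0.16 Å too long. The closed ring ends up with an N1-C6 distance of 1.44 Å at the product end of the path and an N3-C5 distance of 1.43 Å.

Next comes the price of reaching that geometry, which is what anyone planning the reaction asks about. Unless something else is named, an energy here is an electronic energy at ωB97M-V/def2-TZVP on geometries from B3LYP-D3(BJ)/def2-SVP in the gas phase, and a barrier is counted from the separated molecules. The cost can be split by partner, with the contact between them set against it. The 14.6 kcal/mol of electronic energy to distort partner A, the 9.6 kcal/mol of electronic energy to distort partner B and the electronic interaction energy of -16.9 kcal/mol between them add up to the barrier of 7.3 kcal/mol in electronic energy above the separated molecules at B3LYP-D3(BJ)/def2-SVP in the gas phase. Of the two bills, the electronic distortion energy of partner B at B3LYP-D3(BJ)/def2-SVP in the gas phase, 9.6 kcal/mol, is smaller than that of partner A, 14.6 kcal/mol. On the frontier orbitals, the gap from the HOMO of partner B to the LUMO of partner A at B3LYP-D3(BJ)/def2-SVP, 4.9 eV, is smaller than the gap from the HOMO of partner A to the LUMO of partner B at B3LYP-D3(BJ)/def2-SVP, 8.7 eV.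

The main figure for the step is a barrier in electronic energy above the separated molecules at ωB97M-V/def2-TZVP//B3LYP-D3(BJ)/def2-SVP in the gas phase that comes to 13.9 kcal/mol. The blind forecast of 19.0 kcal/mol for the barrier in electronic energy above the separated molecules at ωB97M-V/def2-TZVP//B3LYP-D3(BJ)/def2-SVP in the gas phase was 5.1 kcal/mol too high. Once the ring has closed, the balance of the whole step is a -66.3 kcal/mol reaction energy in electronic energy between the separate, relaxed molecules of the two sides at ωB97M-V/def2-TZVP//B3LYP-D3(BJ)/def2-SVP in the gas phase.

That leaves the look of the saddle point, and for this the bonds themselves are the thing to read. Bond orders are Wiberg bond orders in the IAO basis, at B3LYP-D3(BJ)/def2-SVP. The new contacts stand at N1-C6 with a bond order of 0.34 at the transition state and N3-C5 with a bond order of 0.28. The bonds already present in the two molecules appear as N1-N2 with a bond order of 1.26, C6-C5 with a bond order of 2.47 and N3-N2 with a bond order of 1.30. Along the path the bonds change in one stage. Set against the finished ring, N1-C6 has covered 34% of the way to its product bond order at the transition state. For the other new bond, N3-C5 has covered 27% of the way to its product bond order. Counting both, the two forming bonds have made 31% of their change in bond order on average. The blind forecast that the transition state would be central does not hold: the saddle point is early.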